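Problem. An amide and a vinyl ether combine in one step to a single molecule: `C[C:2](N)=[O:5].C=[CH:4][O:8]C>>C=[CH:4][O:5][C:2](C)(N)[O:8]C`. How high is the barrier of this step, and what is its reaction energy? What follows is electronic energy at B3LYP-D3/TZVP in the gas phase wherever nothing else is named, with each barrier counted from the separate reactants, each as the data set optimised it on its own. The energies are the RGD1 data set's own, at B3LYP-D3/TZVP; the set assigned the saddle point to this reaction with a trained classifier and reports no path followed from it at a DFT level; bond orders and charges are ours, at B3LYP-D3(BJ)/def2-SVP on the data set's geometries.

Solution. The structures are read before any number is asked for. The amide `C[C:2](N)=[O:5]` holds a carbonyl group, C2 doubly bonded to O5, and C2 also bears a methyl group and an amino group. The vinyl ether `C=[CH:4][O:8]C` holds a methoxy oxygen, O8, bound to the vinyl carbon C4. In the product `C=[CH:4][O:5][C:2](C)(N)[O:8]C`, C2 bears four single bonds: to the methyl group, to the amino group, to O5 and to O8. Between the two pictures O8-C2 forms, C4-O5 forms and C4-O8 breaks, while C2-O5 drops to a single bond. The carbon-carbon double bond of the vinyl group is drawn on both sides. The four reacting atoms C2, O5, C4 and O8 make up a ring of four atoms at the saddle point, so the methoxy group and the carbonyl oxygen change places on C4 within one ring.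

The question of the barrier comes next. The forecaster reasoned that a four-membered exchange of this electron count should be thermally disfavoured. It reasoned that the amino group would help O5 to attack C4 and would at once make C2 a poorer partner for O8, so that the two effects should cancel. The forecaster judged the methoxy oxygen a poor leaving group and expected C4 to resist attack by O5. It expected a cost from giving up a carbon-oxygen single bond and a carbonyl pi bond at once, with no new delocalisation expected in return. The calculation gives a 67.7 kcal/mol barrier in electronic energy at B3LYP-D3/TZVP in the gas phase (above the separate reactants, each as the data set optimised it on its own). On the height of the barrier, the blind forecast of 48.0 kcal/mol for the barrier in electronic energy at B3LYP-D3/TZVP in the gas phase (above the separate reactants, each as the data set optimised it on its own) came out 19.7 kcal/mol too low.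

The two sides are then set against each other. For the step as written the calculation gives a reaction energy of 12.1 kcal/mol in electronic energy at B3LYP-D3/TZVP in the gas phase (between the molecules of the two sides, each as the data set optimised it on its own). For the back reaction it gives a 55.5 kcal/mol reverse barrier in electronic energy at B3LYP-D3/TZVP in the gas phase (above the product as the data set optimised it on its own).

The last question is the shape of the ring at the saddle point. The forecaster expected both partial bonds to O8 to be long and about equally changed. It reasoned that C2 would accept O8 readily while C4 should release it reluctantly, so that O8-C2 was expected to be the shorter of the two. The calculated saddle point shows lengths of 1.94 Å for O8-C2 and 1.68 Å for C4-O5 and 1.73 Å for C4-O8 at the transition state. For the new bond to C2, the forecast of 1.90 Å for O8-C2 came out 0.04 Å too short, which counts as a hit. For the bond that is given up, the forecast of 1.95 Å for C4-O8 came out 0.22 Å too long.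

How far each bond has changed is a matter of bond orders, and by bond order is meant the Wiberg bond order in the IAO basis, by charge the IAO charge, at B3LYP-D3(BJ)/def2-SVP on the data set's geometries. On the two new bonds: O8-C2 has made 34% of its change in bond order at the transition state, and C4-O5 has made 56% of its change in bond order. For the bond that breaks, C4-O8 has made 49% of its change in bond order. The carbonyl bond appears as C2-O5 with a bond order of 1.20. Over the ring as a whole, the three forming and breaking bonds have made 46% of their change in bond order on average, and this is a central transition state. The calculation also gives a synchronicity of 0.87 at the transition state.

The answer: a barrier of 67.7 kcal/mol in electronic energy at B3LYP-D3/TZVP in the gas phase (above the separate reactants, each as the data set optimised it on its own); a reaction energy of 12.1 kcal/mol in electronic energy at B3LYP-D3/TZVP in the gas phase (between the molecules of the two sides, each as the data set optimised it on its own).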